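Start from what sits at the reacting atoms, as drawn: `COC(=O)c1ccc([C:2]#[N+:7][CH-:1][C:6](OC)=[O:8])cc1>>COC(=O)c1ccc(-[c:2]2[o:8][c:6](OC)[cH:1][n:7]2)cc1`. The step drawn here, read from left to right, is a ring closure of a C-acyl nitrile ylide to an oxazole. C2 is the carbon at one end of the chain, and it carries a benzene ring; that ring has a methyl ester group at the para position. C2 is triply bonded to N7, and N7 carries the formal positive charge. N7 is bonded to C1, a carbon with one hydrogen and the formal negative charge. C1 is bonded to C6, the carbon of a second ester group: C6 bears a methoxy group and is double-bonded to O8. So the open chain runs C2, N7, C1, C6, O8, with the two formal charges on neighbouring atoms inside it. The new bond is C2-O8, which joins the two ends of that chain. C6-O8 drops to a single bond, and C1-C6 rises to a double bond. C2-N7, triple in the reactant, is a double bond in the product. The product is a neutral molecule with a new five-membered ring of three carbons, one nitrogen and one oxygen. In that ring C2 bears the benzene ring, C6 the methoxy group and C1 its hydrogen. Geometries from B3LYP-D3(BJ)/def2-SVP; on them electronic energies in the gas phase, barriers from the reactant at its lowest located minimum. This step's barrier reads 6.0 kcal/mol at B3LYP-D3(BJ)/def2-SVP and 5.1 kcal/mol at ωB97M-V/def2-TZVP, a move by -0.9 kcal/mol. Computed alike, 53 steps of its class show a median move of -1.0 kcal/mol; eight of ten of those steps lie between -2.0 kcal/mol and -0.1 kcal/mol: this step lies inside that span. What carries over to a next step computed alike is the barrier at B3LYP-D3(BJ)/def2-SVP plus the class's median, with an allowance of 1.0 kcal/mol, as an estimate of the barrier at ωB97M-V/def2-TZVP: in eight of ten cases or more a counted step stayed within the allowance. Left as it stands, this step's 6.0 kcal/mol at B3LYP-D3(BJ)/def2-SVP lies 0.9 kcal/mol from its barrier at ωB97M-V/def2-TZVP; once the median is added the distance is 0.1 kcal/mol (the sum: 5.0 kcal/mol): within the allowance. This step is itself among the 53 steps counted.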